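Start with the bonds you have to make and break in `C[C:3](C)=[O+:7][O-:4].CC(C)C1([SH:5])CC1>>CC(C)C1([S:5][C:3](C)(C)[O:7][OH:4])CC1`: C3-S5 forms, O4-H5 forms, and S5-H5 breaks. The step drawn here, read from left to right, is an addition of the S-H bond of a single thiol molecule across a carbonyl oxide, computed in the gas phase.

Now read the partners off the drawing, as you would at the board. In `C[C:3](C)=[O+:7][O-:4]`, C3 carries two methyl groups and a double bond to O7. O7 bears the formal plus charge, and the terminal O4 bears the formal minus charge. The thiol `CC(C)C1([SH:5])CC1` has a ring of three carbon atoms, and one ring carbon carries an isopropyl group. That same carbon holds S5, and S5 holds H5.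

Turn to `CC(C)C1([S:5][C:3](C)(C)[O:7][OH:4])CC1`. S5 is now bound to C3 and to the ring carbon, C3 keeps both methyl groups, and a chain runs from C3 through O7 and O4 to H5. So H5 has moved from S5 to O4, and the formal charges are gone. C3-O7 drops to a single bond.

That is what the drawing can tell you. Two things stay open, and you will meet each as you walk the path: where the transition state lies, and how the bonds change relative to one another. You need two conventions for the walk. What follows is electronic energy at B3LYP-D3(BJ)/def2-SVP in the gas phase, with each barrier counted from the complex of the two partners, wherever nothing else is named. By bond order is meant the Wiberg bond order in the IAO basis, by charge the IAO charge.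

Where does the transition state lie? 25% of the stretch of the path in which the bonds change lies before the transition state. How far have the bond changes come there? Judged by how far the bond changes have come at the transition state, 23% on average (under 40% early, over 60% late), the transition state is early; the per cent of the stretch says where it lies on the way, which is another measure.

Now look at C3-S5, O4-H5 and S5-H5, each with its length and bond order. 25% into the stretch of the path in which the bonds change, the electronic energy at B3LYP-D3(BJ)/def2-SVP in the gas phase stands at 3.8 kcal/mol above the complex of the two partners; C3-S5 is 2.70 Å long (bond order 0.24), O4-H5 is 1.50 Å long (0.25), S5-H5 is 1.48 Å long (0.71). How high is the climb? The calculation gives a 3.8 kcal/mol barrier above the complex of the two partners, in electronic energy at B3LYP-D3(BJ)/def2-SVP in the gas phase. Beside it stands a 6.1 kcal/mol barrier above the complex of the two partners, in electronic energy at ωB97M-V/def2-TZVP//B3LYP-D3(BJ)/def2-SVP in the gas phase.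

Take the two bonds to H5 next. Do O4-H5 and S5-H5 change one after the other? Along the path O4-H5 and S5-H5 change together. And which of the two has come further at the transition state? At the transition state, O4-H5 and S5-H5 are about equally far along. Where does each of the three bonds pass the midpoint of its change? C3-S5 reaches half of its change at 37% of the stretch of the path in which the bonds change, O4-H5 reaches half of its change at 31% of that stretch, and S5-H5 reaches half of its change at 32% of that stretch.

Then read C3-S5, O4-H5 and S5-H5 once more, at a new point of the path. 74% into the stretch of the path in which the bonds change, the electronic energy at B3LYP-D3(BJ)/def2-SVP in the gas phase stands at 15.5 kcal/mol below the complex of the two partners; C3-S5 is 2.24 Å long (bond order 0.73), O4-H5 is 1.00 Å long (0.74), S5-H5 is 2.10 Å long (0.14). At 74% of that stretch the path is not yet at its end: the energy there lies 13.2 kcal/mol above the minimum at the product end of the path. For the step as drawn, you get a reaction energy that comes to -28.7 kcal/mol between the minima at the two ends of the path, in electronic energy at B3LYP-D3(BJ)/def2-SVP in the gas phase.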